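The bonds to be made and broken are read off the drawn reaction, `CC[c:8]1[n:5][n:3][n:2](C)[n:4]1>>CC[C:8]#[N+:4][N-:2]C.[N:5]#[N:3]`. As drawn, from left to right, this step is a loss of dinitrogen from a 2-substituted tetrazole to a nitrile imine. Two bonds have to break, C8-N5 and N2-N3, and no bond has to be made between atoms that are not already joined. The reactant is a five-membered ring of one carbon and four nitrogen atoms. Its carbon, C8, carries an ethyl group and stands between N4 and N5; N2 carries a methyl group and stands between N3 and N4. These two cuts divide the ring into two fragments. N3 and N5 make up the dinitrogen, with a triple bond between them. The other fragment is an open chain: the ethyl group on C8, a triple bond from C8 to N4, then N2 with its methyl group. In that chain N4 bears the positive formal charge and N2 the negative one. The level is B3LYP-D3(BJ)/def2-SVP throughout, and the kind of energy is electronic; a solvent model enters by single points alone, on the geometries optimised in the gas phase; the zero of every barrier is the reactant at its lowest located minimum. For this step a barrier of 44.1 kcal/mol in the gas phase stands beside one of 45.8 kcal/mol in a conductor-like polarizable continuum model of toluene, a shift of +1.7 kcal/mol with the change of medium. With 274 steps of this class counted, the barrier shifts by a median of +1.7 kcal/mol, in eight of ten steps by +0.6 kcal/mol to +2.0 kcal/mol; this step, itself counted, lies within that span. As for a further step of this class, its barrier in the gas phase plus 1.7 kcal/mol stands for the one in the conductor-like model of toluene, plus or minus 1.1 kcal/mol, the span's greatest distance from the median; no error of a continuum model is in that margin, only the spread of the shift; the margin of this class is larger than half of its median shift (1.1 kcal/mol against 1.7 kcal/mol): in eight of ten counted steps the barrier shifts the same way, by +0.6 kcal/mol at one end and +2.0 kcal/mol at the other. Put to this step, the rule gives 44.1 kcal/mol plus 1.7 kcal/mol, or 45.8 kcal/mol: to the tenth the barrier computed in the conductor-like model of toluene; the barrier in the gas phase, left as it is, lies 1.7 kcal/mol from the value computed in the conductor-like model of toluene.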